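`COC(=O)[C@@:9]12C[C@@H](Cl)[C@@H:7]([CH:3]=[CH:6]1)[O:4][C:8]2=O`

From the drawing: C9 carries the methyl ester group and has no hydrogen, C7 carries one hydrogen and O4, and the carbon next to C7 carries the chlorine. The reaction as drawn is `COC(=O)[C@@:9]12C[C@@H](Cl)[C@@H:7]([CH:3]=[CH:6]1)[O:4][C:8]2=O>>COC(=O)[C:9]1=[CH:6][CH:3]=[CH:7][C@H](Cl)C1.O=[C:8]=[O:4]`. The step drawn here, read from left to right, is a retro-Diels-Alder loss of carbon dioxide from the bicyclic adduct of a 2-pyrone and an alkene. C9 and C7 are the bridgeheads of the reactant, linked by three two-atom bridges: C6 and C3 as the alkene, C8 and O4 as the lactone with its carbonyl oxygen on C8, and a methylene plus the chlorine-bearing carbon. The methylene stands on C9. Two bonds break, C9-C8 and C7-O4, and the whole lactone bridge leaves as carbon dioxide, in which O4-C8 rises to a double bond. The remaining ring is a carbocycle with a new diene: C9-C6 rises to a double bond, C3-C7 rises to a double bond, and C6-C3 drops to a single bond. C9 now bears the ester on the diene, and C7 bears one hydrogen and the bond to the chlorine-bearing carbon. The geometries come from B3LYP-D3(BJ)/def2-SVP; the barriers, electronic energies in the gas phase, count from the reactant at its lowest located minimum. Between B3LYP-D3(BJ)/def2-SVP and B3LYP-D3(BJ)/def2-TZVP this step's barrier moves by -2.2 kcal/mol: from 28.7 kcal/mol to 26.5 kcal/mol. For that change the class's median is -2.4 kcal/mol over 244 steps computed alike; eight of ten lie between -3.0 kcal/mol and -1.9 kcal/mol; this step lies inside that span. The barrier at B3LYP-D3(BJ)/def2-TZVP of a next step computed alike is estimated by its barrier at B3LYP-D3(BJ)/def2-SVP with the class's median added, give or take 0.6 kcal/mol: in the class itself that held for eight of ten or more of the steps. 2.2 kcal/mol is this step's miss with nothing added, 0.2 kcal/mol its miss with the median added (28.7 kcal/mol gives 26.3 kcal/mol, against 26.5 kcal/mol at B3LYP-D3(BJ)/def2-TZVP); the second is within the allowance. This step does not belong to the 244 steps counted. This step's barrier is better taken from ωB97M-V/def2-TZVP, which on the same geometries gives 36.0 kcal/mol.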